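The forecaster could see the two drawn molecules, the list of bonds that change, and the method to be used. It could see no energy, no distance and no charge from the calculation. To name the players: partner A is `C[CH:5](N)[NH2:1]`, which bears N1, C5, H5 and H1, and partner B is `[H]/[N:3]=[N:6]\N`, which bears N3 and N6.

The drawn structures already fix the outline. C5 carries a methyl group, two amino groups and the hydrogen H5. N1 is one of those amino nitrogens and carries H1. In the other molecule N3 and N6 are joined by a double bond, and N6 bears an amino group. C5-H5 breaks and N1-H1 breaks, while N6-H5 forms and N3-H1 forms. C5-N1 rises to a double bond, and N6-N3 drops to a single bond. The six reacting atoms make up one ring at the transition state.

The forecaster pictured a double hydrogen transfer around that ring. It reasoned that the two amino groups on C5 would weaken the bond from carbon to H5. The forecaster judged that the amino groups on both molecules should keep the flow of charge balanced, so it expected a fairly even transfer of the two hydrogens. It thought that the hydrogen leaving carbon would lag behind the one leaving nitrogen, because bonds from carbon to hydrogen were mistakenly thought to be stiffer, when in fact bonds from nitrogen to hydrogen are the stiffer ones. From this the forecaster inferred that the new bond to H5 should still be the longer of the two forming bonds at the transition state. The forecaster assumed that saturating the nitrogen-nitrogen double bond would pay for the loss of hydrogen from the other molecule, so it expected some energy to be released. That release, it reasoned, would pull the barrier down somewhat and should leave the transition state central.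

Now to the geometry that the calculation finds. The saddle point shows N6-H5 at 1.17 Å and N3-H1 at 1.60 Å and C5-H5 at 1.49 Å and N1-H1 at 1.11 Å at the transition state. For the two new bonds, N6-H5 at the transition state, 1.17 Å, is shorter than N3-H1, 1.60 Å. A word on definitions comes next: the charges are IAO charges and the bond orders are of Wiberg's kind, in the IAO basis, at B3LYP-D3(BJ)/def2-SVP. By that measure N6-H5 has covered 69% of the way to its product bond order at the transition state, and N3-H1 has covered 24% of the way to its product bond order. On the breaking side, the bond order of C5-H5 at the transition state, 0.29, is smaller than that of N1-H1, 0.69. So the guess that the hydrogen leaving carbon would lag, and have the longer forming bond, does not hold. Over the whole ring, the four forming and breaking bonds have made 46% of their change in bond order on average at the transition state. As for the sequence, along the path N6-H5 changes before N3-H1, and along the path the bonds change in one stage. The calculation also gives a shift of charge between the molecules: partner A has given up 0.37 e of charge at the transition state. The flow of charge is less balanced, and the transfer of the two hydrogens less even, than the forecaster expected.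

Then the height of the climb. On conventions, energies are given in electronic energy at M06-2X/def2-TZVP//B3LYP-D3(BJ)/def2-SVP in the gas phase, unless something else is named, and a barrier is counted from the separated molecules. The calculation gives a barrier of 43.1 kcal/mol in electronic energy above the separated molecules at M06-2X/def2-TZVP//B3LYP-D3(BJ)/def2-SVP in the gas phase. For the balance of the whole step it gives a reaction energy of -4.3 kcal/mol in electronic energy between the separate, relaxed molecules of the two sides at M06-2X/def2-TZVP//B3LYP-D3(BJ)/def2-SVP in the gas phase.

That leaves the four guesses, one at a time. On the bond to H5: the blind forecast of 1.40 Å for N6-H5 at the transition state came out 0.23 Å too long. On the bond to H1: the forecast of 1.30 Å for N3-H1 came out 0.30 Å too short. On the look of the saddle point: the blind forecast that the transition state would be central holds: this is a central transition state. On the energy: the blind forecast of 32.0 kcal/mol for the barrier in electronic energy above the separated molecules at M06-2X/def2-TZVP//B3LYP-D3(BJ)/def2-SVP in the gas phase came out 11.1 kcal/mol too low.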